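In `COc1ccc([C:5]2=[C:6](C)[CH2:2][S:3](=O)(=O)[CH2:8]2)cc1>>COc1ccc([C:5]([C:6](C)=[CH2:2])=[CH2:8])cc1.O=[S:3]=O`, the groups at the reacting atoms can be read from the labels: the sulfonyl sulfur S3, with its two oxo groups, stands between the methylene carbons C2 and C8 in a five-membered ring. The step drawn here, read from left to right, is a cheletropic loss of sulfur dioxide from a 3-sulfolene to a diene.

The left side is a single neutral molecule, and its ring is made up of S3, C2, C6, C5 and C8. The one double bond of that ring joins C5 and C6, the two ring carbons that have no bond to S3. C5 carries a para-methoxyphenyl group, C6 carries a methyl group, and neither of these two carbons bears a hydrogen. C8 is attached to the aryl-bearing C5 and C2 to the methyl-bearing C6, so the two carbon-sulfur bonds have different surroundings as drawn.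

The right side holds two molecules: the open-chain diene `[CH2:2]=[C:6](C)[C:5](=[CH2:8])c1ccc(OC)cc1` and sulfur dioxide, `O=[S:3]=O`, made up of S3 and its two oxygens. Two bonds break, C2-S3 and C8-S3, and the ring opens with them. No pair of atoms that is unbonded on the left is bonded on the right. What is new on the product side lies in the bond types of the carbon chain: C2-C6 rises to a double bond, C5-C8 rises to a double bond, and C6-C5 drops to a single bond. The chain of the diene runs from C2 through C6 and C5 to C8, and its two ends are the carbons that were bonded to S3.

Throughout this class one molecule becomes two; the geometries, the harmonic frequencies and the energies all come from one level, B3LYP-D3(BJ)/def2-SVP in the gas phase; each reaction energy is the difference between the separate, relaxed molecules of the two sides: what the product side has, less what the reactant side has. The correction of this step is -3.4 kcal/mol: its reaction energy is 11.0 kcal/mol in electronic energy and 7.6 kcal/mol with zero-point energy. Every vibration keeps some energy even at absolute zero, its zero-point energy; two molecules made from one have fewer vibrations together than the one had. Over 8,144 computed steps of every class in which one molecule becomes two (up to 24 non-hydrogen atoms), around a median of -3.8 kcal/mol, four in five of the corrections lie from -5.0 kcal/mol to -2.4 kcal/mol; a step of an unknown class can go by this: take 3.8 kcal/mol off its electronic reaction energy, give or take 1.4 kcal/mol. The 493 steps counted for this class have their median correction at -3.5 kcal/mol, and four in five of the corrections lie between -3.8 kcal/mol and -3.2 kcal/mol; the step told here stands inside that range. With the class known, take 3.5 kcal/mol off a further step's electronic reaction energy to get the one with zero-point energy, with a margin of 0.3 kcal/mol, that range's farthest reach from its median; such a margin covers the correction alone and says nothing of how accurate either reaction energy is. Here the rule by the count of molecules yields 7.2 kcal/mol and the calculation 7.6 kcal/mol: a gap of 0.4 kcal/mol, inside that rule's margin of 1.4 kcal/mol. Worked with the class's median, 11.0 kcal/mol less 3.5 kcal/mol comes to 7.5 kcal/mol, 0.1 kcal/mol from the computed 7.6 kcal/mol, inside the class's margin of 0.3 kcal/mol; on this step the class's rule is the closer of the two. On the same geometries the more reliable ωB97M-V/def2-TZVP gives this step an electronic reaction energy of +19.9 kcal/mol.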